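Start with what sits around the reacting atoms in `CCC[C:7]#[C:3][CH2:6][O:1][S:4]C>>CCC[C:7](=[C:3]=[CH2:6])[S@:4](C)=[O:1]`. On the left, C7 carries a propyl chain and is triple-bonded to C3. C3 is joined to the methylene carbon C6, C6 to O1 and O1 to S4, and S4 carries a methyl group. On the right, S4 is bonded to C7 and is doubly bonded to O1, with its methyl group still in place. The three carbons C7, C3 and C6 now form an allene with a methylene end, and the propyl chain stays on C7. As drawn, from left to right, this step is a [2,3]-sigmatropic rearrangement of a propargylic sulfenate to an allenyl sulfoxide.

The drawing asks for one new bond and one lost bond: C7-S4 forms and C6-O1 breaks. The other links change as well: C3-C6 and O1-S4 are single on the left and double on the right, and C7-C3 is triple on the left and double on the right. The five atoms C7, C3, C6, O1 and S4 make up the ring of the transition state.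

Anyone planning to make this sulfoxide has three open questions. How high is the climb to the saddle point? How much does that number depend on the level of theory? And where does the product end up relative to the starting sulfenate?

Unless something else is named, an energy here is an electronic energy at ωB97M-V/def2-TZVP on geometries from B3LYP-D3(BJ)/def2-SVP in the gas phase and a barrier is counted from the reactant at its lowest located minimum. The climb comes out as a barrier of 23.7 kcal/mol above the reactant at its lowest located minimum, in electronic energy at ωB97M-V/def2-TZVP//B3LYP-D3(BJ)/def2-SVP in the gas phase.

That is one number for one saddle point, and the same structures can be scored again. Keeping the structures of the saddle point and of the minima on both sides as B3LYP-D3(BJ)/def2-SVP gave them, the barrier in electronic energy above the reactant at its lowest located minimum in the gas phase is 23.1 kcal/mol at B3LYP-D3(BJ)/def2-SVP, 21.2 kcal/mol at B3LYP-D3(BJ)/6-31G(d), 29.2 kcal/mol at M06-2X/6-311+G(d,p), 17.9 kcal/mol at PBE0-D3(BJ)/def2-TZVP and 23.7 kcal/mol at ωB97M-V/def2-TZVP. Now take three of these against the level that produced the geometries. For the first comparison, going from B3LYP-D3(BJ)/def2-SVP to B3LYP-D3(BJ)/6-31G(d)//B3LYP-D3(BJ)/def2-SVP, in electronic energy in the gas phase, lowers the barrier, counted from the reactant at its lowest located minimum, by 1.9 kcal/mol. For the second, going from B3LYP-D3(BJ)/def2-SVP to M06-2X/6-311+G(d,p)//B3LYP-D3(BJ)/def2-SVP, in electronic energy in the gas phase, raises the barrier, counted from the reactant at its lowest located minimum, by 6.1 kcal/mol. For the third, going from B3LYP-D3(BJ)/def2-SVP to PBE0-D3(BJ)/def2-TZVP//B3LYP-D3(BJ)/def2-SVP, in electronic energy in the gas phase, lowers the barrier, counted from the reactant at its lowest located minimum, by 5.2 kcal/mol.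

That leaves the other end of the path, the allenyl sulfoxide. The step closes with a reaction energy that comes to -0.6 kcal/mol between the minima at the two ends of the path, in electronic energy at ωB97M-V/def2-TZVP//B3LYP-D3(BJ)/def2-SVP in the gas phase. The same two ends show a reaction energy that comes to 8.8 kcal/mol between the minima at the two ends of the path, in electronic energy at B3LYP-D3(BJ)/def2-SVP in the gas phase.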